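What can be trusted before any energy is known? The drawing can: `CNC(=O)[C@H]1C[C@@:5]2(C)[N:3]=[N:1][C@@H:7]1[N:6]=[N:4]2>>CNC(=O)[C@H]1C[C:5](C)=[N:3][N:1]=[CH:7]1.[N:6]#[N:4]`. C5 is a bridgehead that carries a methyl group, and it is bonded to N3, N4 and a methylene carbon. C7 is the other bridgehead. It carries one hydrogen and is bonded to N1, N6 and the ring carbon that bears the methylamide group. Three bridges span these two carbons: N3 doubly bonded to N1, N4 doubly bonded to N6, and the two-carbon bridge made of the methylene carbon and the amide-bearing carbon. The larger fragment on the right of the arrow is a six-membered ring, and the smaller one is dinitrogen.

The step drawn here, read from left to right, is a retro-Diels-Alder loss of dinitrogen from the bicyclic adduct of an azine and an alkene.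

Which bonds have to change? C5-N4 and N6-C7 break. C5-N3 and C7-N1 rise to double bonds, N1-N3 drops to a single bond, and N4-N6 becomes the triple bond of dinitrogen. The two breaking bonds sit on different carbons, and the substituents on those carbons differ, which raises a question of sequence.

What should one look for, going by the structures alone? The forecaster reasoned that the methyl group and N3 would stabilise a partly broken bond at C5. It thought that C7 would get less help from its hydrogen and from the neighbouring carbon with its withdrawing amide group. It expected C5-N4 to lengthen ahead of N6-C7. The forecaster concluded that the second bond should follow rapidly once the first had loosened. It expected a single stage through one transition state with no intermediate. The forecaster pictured that transition state as central in geometry. On the cost, the forecaster argued that two carbon-nitrogen bonds would have to be weakened at that point. It thought that the second nitrogen-nitrogen double bond and the growing conjugation should lower the cost somewhat. From that it guessed a figure for the barrier.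

What has to be known now is how the energy and the atoms run along the path. Before any figure can be weighed, its terms have to be fixed: the level is B3LYP-D3(BJ)/def2-SVP in the gas phase and the energies are given in electronic energy, unless something else is named; a barrier is counted from the minimum at the reactant end of the path. The bonds need a yardstick as well: by bond order is meant the Wiberg bond order in the IAO basis, by charge the IAO charge.

What do the two breaking bonds look like close to the start of the stretch in which the bonds change, and where does the energy stand there? 2% into the stretch of the path in which the bonds change, the electronic energy at B3LYP-D3(BJ)/def2-SVP in the gas phase stands at 2.0 kcal/mol above the minimum at the reactant end of the path; C5-N4 is 1.56 Å long (bond order 0.88), N6-C7 is 1.53 Å long (0.91).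

The next thing to ask for is the height of the pass. The calculation finds a barrier in electronic energy above the minimum at the reactant end of the path at B3LYP-D3(BJ)/def2-SVP in the gas phase that comes to 9.4 kcal/mol. Beside it stands a barrier in electronic energy above the minimum at the reactant end of the path at ωB97M-V/def2-TZVP//B3LYP-D3(BJ)/def2-SVP in the gas phase that comes to 12.0 kcal/mol. The blind forecast of 31.0 kcal/mol for the barrier in electronic energy above the minimum at the reactant end of the path at B3LYP-D3(BJ)/def2-SVP in the gas phase was 21.6 kcal/mol too high.

A height leaves open where the pass lies, and a sceptic wants that answered separately. Where on the stretch does the saddle point come? The transition state comes at 30% of the stretch of the path in which the bonds change. The blind forecast that the transition state would be central holds: judged by how far the bond changes have come, the transition state is central.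

One position is still a single figure for two bonds, and each bond deserves its own mark. Do the two carbon-nitrogen bonds change together or one after the other? C5-N4 is half changed at 33% of the stretch of the path in which the bonds change, and N6-C7 is half changed at 36% of that stretch. What do they look like at the saddle point itself? C5-N4 and N6-C7 are about equally far along at the transition state. As for the sequence, the blind forecast that C5-N4 would change before N6-C7 along the path stays open: the calculation does not settle it.

How many stages does the path have? The forecast that the path would run in one stage holds: the path runs in one stage.

One more look at the same two bonds is needed, this time near the close of the stretch. How long are they there, and where does the energy stand? 96% into the stretch of the path in which the bonds change, the electronic energy at B3LYP-D3(BJ)/def2-SVP in the gas phase stands at 17.5 kcal/mol below the minimum at the reactant end of the path; C5-N4 is 2.46 Å long (bond order 0.05), N6-C7 is 2.42 Å long (0.06). At 96% of that stretch the path is not yet at its end: the energy there lies 18.6 kcal/mol above the minimum at the product end of the path. The step as drawn has a reaction energy of -36.1 kcal/mol in electronic energy between the minima at the two ends of the path at B3LYP-D3(BJ)/def2-SVP in the gas phase.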